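`C[C:4](O)(O)[C:6](C)(N)[CH2:2][OH:7]`

We start with what is drawn on the board. C4 carries a methyl group and two hydroxyl groups, and it is bonded to C6. C6 carries a methyl group and an amino group, and it is also bonded to C2, a methylene end that bears the hydroxyl oxygen O7. The step is `C[C:4](O)(O)[C:6](C)(N)[CH2:2][OH:7]>>C[C:4](O)(O)[CH2:2][C:6](C)(N)[OH:7]`. Reading across the arrow, C4-C2 forms and C6-O7 forms, while C4-C6 breaks and C2-O7 breaks. So C4 and O7 trade places between C2 and C6. At the transition state the reacting atoms form a ring of four atoms.

What would we anticipate from these structures alone? The forecaster reasoned that nothing charged or catalytic would assist here. It expected the neutral framework to carry the whole reorganisation, and it judged that this would be costly. Loss of C4 should leave C6 electron deficient. The forecaster reasoned that the nitrogen lone pair would delocalize that deficiency. O7 should then swing toward C6 while still attached to C2. The forecaster thought that the unsubstituted methylene C2 would keep its bond to O7 as long as possible. C6-O7 should therefore change before C2-O7. It pictured two stages under one saddle: first carbon-carbon loosening with oxygen bridging, then O7 releasing C2 as C4 completes its shift. It expected a central transition state too, since the two ends should be of similar stability.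

Now we walk the path from the reactant end. What follows is electronic energy at B3LYP-D3(BJ)/def2-SVP in the gas phase wherever nothing else is named, with each barrier counted from the minimum at the reactant end of the path. The charges are IAO charges and the bond orders are of Wiberg's kind, in the IAO basis. On the opening point we mark C4-C6 and C2-O7. 3% into the stretch of the path in which the bonds change, the electronic energy at B3LYP-D3(BJ)/def2-SVP in the gas phase stands at 33.0 kcal/mol above the minimum at the reactant end of the path; C4-C2 is 2.62 Å long (bond order 0.01), C6-O7 is 2.42 Å long (0.03), C4-C6 is 1.98 Å long (0.75), C2-O7 is 1.43 Å long (0.95).

Where does the transition state lie? The transition state comes at 49% of the stretch of the path in which the bonds change. The blind forecast that the transition state would be central holds: the four forming and breaking bonds have made 49% of their change in bond order at the transition state, on average: by that measure (under 40% early, over 60% late) it is central; where it lies on the way, in per cent of the stretch, is another measure.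

And do the bonds change together or one after the other? Along the path C4-C6 changes before C4-C2, and along the path C6-O7 lags behind C4-C6. Concerning the two bonds at O7, the blind forecast that C6-O7 would change before C2-O7 along the path does not hold: along the path C2-O7 changes before C6-O7. The forecast that the path would run in two stages does not hold: along the path the bonds change in one stage.

How high is the saddle? The calculation gives a barrier in electronic energy above the minimum at the reactant end of the path at ωB97M-V/def2-TZVP//B3LYP-D3(BJ)/def2-SVP in the gas phase that comes to 99.2 kcal/mol. Beside it stands a barrier in electronic energy above the minimum at the reactant end of the path at B3LYP-D3(BJ)/def2-SVP in the gas phase that comes to 94.0 kcal/mol. The blind forecast of 62.0 kcal/mol for the barrier in electronic energy above the minimum at the reactant end of the path at B3LYP-D3(BJ)/def2-SVP in the gas phase came out 32.0 kcal/mol too low.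

Next on the board come C4-C2 and C6-O7. 99% into the stretch of the path in which the bonds change, the electronic energy at B3LYP-D3(BJ)/def2-SVP in the gas phase stands at 23.7 kcal/mol above the minimum at the reactant end of the path; C4-C2 is 1.60 Å long (bond order 0.93), C6-O7 is 1.78 Å long (0.76), C4-C6 is 2.59 Å long (0.00), C2-O7 is 2.41 Å long (0.02). The point at 99% of that stretch is not the path's end: its energy stands 29.3 kcal/mol above the minimum at the product end of the path. The step carries a reaction energy of -5.6 kcal/mol in electronic energy between the minima at the two ends of the path at B3LYP-D3(BJ)/def2-SVP in the gas phase. At this level the step is more downhill than the forecast of similar stability for the two ends suggested.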